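I read the drawing first: `COC(=O)[C:4]1=[CH:1][CH:5]=[CH:3]C1.C1COC([CH:7]=[O:6])O1>>COC(=O)[C@:4]12C[C@H:3]([CH:5]=[CH:1]1)[C@H:7](C1OCCO1)[O:6]2`. The ester group sits on C4. C4 is double-bonded to C1, and C3 is double-bonded to C5. A methylene joins C3 and C4, so the five-membered ring holds both double bonds. On the other molecule, C7 is an aldehyde carbon, double-bonded to O6. Its neighbour is a ring carbon between two oxygen atoms.

I commit to the bond changes. C3-C7 forms. C4-O6 forms. C3-C5 drops to a single bond. C1-C4 drops to a single bond. C7-O6 drops to a single bond. C5-C1 rises to a double bond.

As drawn, from left to right, this step is a hetero-Diels-Alder reaction of a diene with a heterodienophile.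

The reacting atoms form a ring of six atoms at the transition state, endo.

What should the barrier be? The forecaster reasoned that the ester would leave the diene poor in electrons. It expected the acetal carbon to make the carbonyl slightly poorer too. The forecaster concluded that neither partner would suit a fast addition. It also expected a cost from the ester twisting out of conjugation. For the overall energy, the forecaster reasoned that trading two pi bonds for two sigma bonds should pay. It expected the bridged product and the ester's lost conjugation to give some of that back. The forecaster thought a carbon-oxygen single bond would return less than a carbon-carbon one.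

Now I need a number. For what follows, the setting, unless another is named: electronic energy, ωB97M-V/def2-TZVP//B3LYP-D3(BJ)/def2-SVP, the gas phase, with a barrier measured from the separated molecules.

The calculation has a 16.0 kcal/mol barrier at ωB97M-V/def2-TZVP//B3LYP-D3(BJ)/def2-SVP in the gas phase, in electronic energy, above the separated molecules. Concerning the climb, the blind forecast of 27.0 kcal/mol for the barrier in electronic energy above the separated molecules at ωB97M-V/def2-TZVP//B3LYP-D3(BJ)/def2-SVP in the gas phase lies 11.0 kcal/mol over the calculated value.

I go through the kinds of energy. Zero-point energy comes next, and I now have an 18.3 kcal/mol barrier at ωB97M-V/def2-TZVP//B3LYP-D3(BJ)/def2-SVP in the gas phase, in electronic energy with zero-point energy, above the separated molecules.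

The enthalpy of activation is the heat content of the saddle point minus that of the starting molecules, with vibrational and thermal motion counted in.

For this step I write down a 17.3 kcal/mol barrier at ωB97M-V/def2-TZVP//B3LYP-D3(BJ)/def2-SVP in the gas phase, in enthalpy, above the separated molecules. Free energy is my next stop, with a 32.4 kcal/mol barrier at ωB97M-V/def2-TZVP//B3LYP-D3(BJ)/def2-SVP in the gas phase, in free energy (harmonic, 1 atm), above the separated molecules. I switch the treatment of the low modes and reach a 33.0 kcal/mol barrier at ωB97M-V/def2-TZVP//B3LYP-D3(BJ)/def2-SVP in the gas phase, in free energy (low modes after Grimme, 1 atm), above the separated molecules. I switch the standard state and find a 30.5 kcal/mol barrier at ωB97M-V/def2-TZVP//B3LYP-D3(BJ)/def2-SVP in the gas phase, in free energy (harmonic, 1 M), above the separated molecules. With both switches I land on a 31.1 kcal/mol barrier at ωB97M-V/def2-TZVP//B3LYP-D3(BJ)/def2-SVP in the gas phase, in free energy (low modes after Grimme, 1 M), above the separated molecules.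

Now I keep the geometries and vary the method. Level after level on the same structures (the saddle point and the minima on both sides, from B3LYP-D3(BJ)/def2-SVP), the barrier in electronic energy above the separated molecules in the gas phase reads 11.4 kcal/mol at B3LYP-D3(BJ)/def2-SVP, 8.5 kcal/mol at PBE0-D3(BJ)/def2-SVP, 16.9 kcal/mol at ωB97X-D/6-311+G(d,p) and 16.0 kcal/mol at ωB97M-V/def2-TZVP.

I check each shift against the geometry's own level. In electronic energy in the gas phase, the change from B3LYP-D3(BJ)/def2-SVP to PBE0-D3(BJ)/def2-SVP//B3LYP-D3(BJ)/def2-SVP lowers the barrier, counted from the separated molecules, by 2.9 kcal/mol. Next, in electronic energy in the gas phase, the change from B3LYP-D3(BJ)/def2-SVP to ωB97X-D/6-311+G(d,p)//B3LYP-D3(BJ)/def2-SVP raises the barrier, counted from the separated molecules, by 5.5 kcal/mol.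

Solvent models come last, one at a time. At B3LYP-D3(BJ)/def2-SVP, in electronic energy, a conductor-like polarizable continuum model of acetonitrile in place of the gas phase raises the barrier, counted from the separated molecules, by 1.3 kcal/mol. Next, at B3LYP-D3(BJ)/def2-SVP, in electronic energy, the SMD (solvation model based on density) continuum model of acetonitrile in place of the gas phase raises the barrier, counted from the separated molecules, by 1.8 kcal/mol. Then, at B3LYP-D3(BJ)/def2-SVP, in electronic energy, a conductor-like polarizable continuum model of toluene in place of the gas phase moves the barrier, counted from the separated molecules, by 0.8 kcal/mol: the two values count as about the same. Finally, at B3LYP-D3(BJ)/def2-SVP, in electronic energy, the SMD (solvation model based on density) continuum model of toluene in place of the gas phase raises the barrier, counted from the separated molecules, by 1.7 kcal/mol.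

Where does the step lead? The geometry's own method gives a -0.2 kcal/mol reaction energy at B3LYP-D3(BJ)/def2-SVP in the gas phase, in electronic energy, between the minima at the two ends of the path. The path ends with a -6.3 kcal/mol reaction energy at ωB97M-V/def2-TZVP//B3LYP-D3(BJ)/def2-SVP in the gas phase, in electronic energy, between the minima at the two ends of the path. I also note a -11.3 kcal/mol reaction energy at ωB97M-V/def2-TZVP//B3LYP-D3(BJ)/def2-SVP in the gas phase, in electronic energy, between the separate, relaxed molecules of the two sides. The blind forecast of -15.0 kcal/mol for the reaction energy in electronic energy between the separate, relaxed molecules of the two sides at ωB97M-V/def2-TZVP//B3LYP-D3(BJ)/def2-SVP in the gas phase lies 3.7 kcal/mol under the calculated value.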